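The question is which molecules stand on the two sides of the step `C[C@H]1[C@H](C(F)(F)F)[C@@H:1]2[CH:9]=[CH:3][C@H:5]1[N:7]=[N:4]2>>C[C@H]1[C@H](C(F)(F)F)[CH:1]=[CH:9][CH:3]=[CH:5]1.[N:7]#[N:4]`, and which bonds between the labelled atoms differ between them.

C1 and C5, the two carbons that bear nitrogen, each carry one hydrogen. The ring carbon next to C1 bears the trifluoromethyl group, and the ring carbon next to C5 bears the methyl group. As drawn, from left to right, this step is a retro-Diels-Alder loss of dinitrogen from the bicyclic adduct of an azine and an alkene.

The reactant has C1 and C5 as bridgeheads, joined by three bridges of two atoms each: C9 and C3 with a double bond between them, N7 and N4 with a double bond between them, and the two carbons that carry the methyl and trifluoromethyl groups. The product side holds two molecules. One is dinitrogen, made up of N7 and N4. The other is a cyclohexadiene whose six-membered ring consists of C1, C9, C3, C5 and the two substituted carbons. C5-N7 breaks and N4-C1 breaks. No two atoms that are unbonded in the reactant are bonded in the products. C1-C9 rises to a double bond, and C5-C3 rises to a double bond. C9-C3 drops to a single bond. N7-N4 rises to a triple bond.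

One set of geometries, optimised at B3LYP-D3(BJ)/def2-SVP, serves both levels; the energies are electronic, in the gas phase; reaction energies are differences between the separate, relaxed molecules of the two sides. This step's reaction energy is -39.3 kcal/mol at B3LYP/def2-SVP and -33.6 kcal/mol at B3LYP-D3(BJ)/def2-SVP: the reaction energy shifts by +5.7 kcal/mol. Over 538 counted steps of this class, the shift has a median of +5.4 kcal/mol, eight of ten from +4.8 kcal/mol to +5.9 kcal/mol; this step is among those counted and lies inside that span. For a further step in this class, the estimate of the reaction energy at B3LYP-D3(BJ)/def2-SVP is the value at B3LYP/def2-SVP plus 5.4 kcal/mol, give or take 0.6 kcal/mol (how far that span reaches from its median); the margin is on the shift between the two levels alone, not on how accurate either level is. Worked on this step, -39.3 kcal/mol plus 5.4 kcal/mol makes -33.9 kcal/mol, where B3LYP-D3(BJ)/def2-SVP gives -33.6 kcal/mol; the two values lie 0.3 kcal/mol apart, inside the margin.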